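A: `O=C1NC[C@@H]2[N:9]1[CH2:3]2>>O=C1NC[C@@H]2[NH+:9]1[CH-:3]2` and `C/[CH:8]=[C:10](/N)[C:7](=[O:2])[O:4]N>>C[CH:8]([O:4]N)[C:10](N)=[C:7]=[O:2]`. Of the hydrogen shift from carbon to nitrogen in the fused aziridine and the shift of the aminooxy group from the acyl carbon to the alkene carbon, which has the higher barrier, and how wide is the gap between the two in electronic energy and in free energy?

B: Start with the bicycle and say where N9 sits.

A: The reactant `O=C1NC[C@@H]2[N:9]1[CH2:3]2` is a pair of fused rings. One is a ring of five that holds a urea unit: a carbonyl carbon between two nitrogens, one of which bears a hydrogen. The other is a ring of three, an aziridine. N9 is the nitrogen that both rings share. It is bonded to the carbonyl carbon, to the carbon at the ring fusion and to C3, and it bears no hydrogen at the start. C3 is the methylene carbon of the aziridine, and H3 is one of its two hydrogens.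

B: C3 and N9 are neighbours, then. Name the bonds at H3.

A: C3-H3 breaks and N9-H3 forms. The hydrogen goes to the adjacent ring atom, and both rings stay as drawn. In the product `O=C1NC[C@@H]2[NH+:9]1[CH-:3]2` N9 has four bonds and a formal positive charge, while C3 keeps one hydrogen and takes a formal negative charge. New at the end are a nitrogen-hydrogen bond at the ring fusion and two opposite formal charges on adjacent atoms.

B: On to the chain. Say what hangs on C8 and C10.

A: `C/[CH:8]=[C:10](/N)[C:7](=[O:2])[O:4]N` is an open chain. C8 is an alkene carbon with a methyl group and one hydrogen. C10, its partner in the double bond, carries an amino group and the acyl carbon C7. C7 is double-bonded to O2 and single-bonded to O4, and O4 bears another amino group.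

B: O4 is the atom that travels. Give its old bond and its new one.

A: C7-O4 breaks and C8-O4 forms. The aminooxy group leaves the acyl carbon and lands on the alkene carbon at the other end of the unit of three carbons. C10-C8 drops to a single bond, and C7-C10 rises to a double bond. The product `C[CH:8]([O:4]N)[C:10](N)=[C:7]=[O:2]` is a ketene: C10, C7 and O2 stand in a row joined by two double bonds, and the amino group is still on C10. C8 is now a saturated carbon with the methyl group, a hydrogen, O4 and C10 on it.

B: Which atoms close the ring at the saddle point?

A: C8, C10, C7 and O4 make a ring of four there, and O2 lies outside it.

B: The hydrogens on C8 and on the two amino groups stay where they are.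

A: Yes. Every bond to hydrogen in the chain stands unchanged on both sides of the arrow. In the bicycle the travelling atom is a hydrogen. The two reactions are alike in several things that the drawings show. Each is a rearrangement within one molecule, with the same atoms on both sides. Each has one bond that breaks and one that forms, and in each a group moves away from carbon. Each molecule holds a carbonyl group and nitrogen atoms. They part in much else. One is a pair of fused rings, the other a chain. One shift goes to the adjacent atom, the other across a unit of three carbons. One product carries formal charges, the other is drawn uncharged and holds a cumulated pair of double bonds. Read off the arrows, one or more of the bonds that form or break in the first reaction end at a hydrogen atom, in the second reaction none does; both start from one molecule and end as one. The level is ωB97M-V/def2-TZVP on geometries from B3LYP-D3(BJ)/def2-SVP in the gas phase throughout; each barrier is counted from the minimum at the reactant end of the path. Zero-point and thermal terms come from a frequency calculation at B3LYP-D3(BJ)/def2-SVP, at 298.15 K. The first reaction's barrier in kcal/mol: electronic energy 67.0; with zero-point energy 63.5; enthalpy 63.6; free energy (harmonic, 1 atm) 63.5; free energy (low modes after Grimme, 1 M) 63.5. From electronic energy to free energy, the second reaction's barrier in kcal/mol reads 62.5 (electronic energy), 60.8 (zero-point energy added), 60.4 (enthalpy), 62.1 (free energy, harmonic, 1 atm), 61.5 (free energy, low modes after Grimme, 1 M). From 1 atm to 1 M neither free-energy barrier moves: in each reaction one species becomes one saddle point. The low modes' treatment after Grimme moves the first reaction's barrier by 0.0 and the second's by -0.6 kcal/mol in the last step, apart from the standard state. For the hydrogen hop in the bicycle against the aminooxy shift in the chain, in electronic energy the first reaction's barrier is the higher by 4.5 kcal/mol, in free energy (low modes after Grimme, 1 M) by 2.0 kcal/mol: the gap has shrunk by 2.5 kcal/mol.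

B: H3 goes from carbon to nitrogen inside one molecule. Place the shift among its relatives.

A: Among hydrogen shifts of the kind drawn, -3.5 kcal/mol is the first reaction's zero-point step; the 624 reactions from one molecule, where a hydrogen goes from carbon to nitrogen, have a median of -3.9, with the first tenth at -4.9 and the last at -3.1 kcal/mol: it lies between the two tenths. The ring of four around O4 has relatives too: -1.7 kcal/mol is the second reaction's zero-point step; the 2,894 reactions from one molecule with no hydrogen among the atoms whose bonds form or break, whose changing bonds close a ring of four, have a median of -1.9, with the first tenth at -3.3 and the last at -0.8 kcal/mol: it lies between the two tenths.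

B: Put the hydrogen shift beside the aminooxy shift again.

A: In the calculation, zero-point energy shifts the first reaction's barrier by -3.5 and the second reaction's by -1.7 kcal/mol; 1.8 kcal/mol lies between the two steps, and the lower one is the first reaction's.

B: C3-H3 is one of the bonds to hydrogen in the bicycle. Count them.

A: Off the drawings, the bicycle has six bonds to hydrogen and the chain eight. By the calculation's count, the first reaction has six modes above 2,500 cm-1 in the reactant and five at the saddle point; the second has eight and eight; in both the first count equals the number of bonds to hydrogen atoms. C3-H3 breaks on the way, and of the two zero-point steps the modes above 2,500 cm-1 give -4.7 in the first reaction and -0.2 kcal/mol in the second, 4.5 kcal/mol apart, the lower in the first reaction; all other modes together give +1.2 in the first and -1.5 kcal/mol in the second. Placing the hydrogen shift beside the aminooxy shift, the zero-point step is the lower where a hydrogen is among the atoms whose bonds form or break, as in 79 of 100 pairs of this kind. In the first reaction the bond to hydrogen that is being broken has lost its stiff stretch at the saddle point: that motion has become the way over the barrier; half a quantum of a stretch near 3,000 cm-1, some 4 kcal/mol, is no longer there to be paid.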